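The forecaster could see two drawn structures, the list of bonds that change, and the name of the method. It could see no energy, no length and no geometry from the calculation. The reaction is `N[CH2:2][C-:1]=[NH2+:3]>>N/[CH:2]=[CH:1]/[NH2:3]`. In the reactant `N[CH2:2][C-:1]=[NH2+:3]`, C1 carries a formal negative charge and is drawn with a double bond to N3, which carries the formal positive charge. C2 sits next to C1 and bears an amino group and H2.

What has to happen? H2 moves from one carbon to its neighbour. C2-H2 breaks and C1-H2 forms. The three atoms C1, C2 and H2 make up the ring of the transition state. The product is `N/C=C/N`.

How high would the climb be? The forecaster reasoned that N3 feeds electron density into C1. It reasoned that the migrating hydrogen would have to slide with its bonding pair into an orbital on C1 that this donation pushes up in energy, so the shift should be sluggish. The forecaster thought that the amino group on C2 would help somewhat by weakening C2-H2. It expected that this group would also make the product a conjugated enediamine, so that a strong driving force should pull the barrier back.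

Where on the path would the transition state lie? The forecaster argued that a strongly energy-releasing shift through a three-centre arrangement should have an early transition state. It expected C2-H2 to be only moderately stretched, and it expected the C1-H2 contact to be still the longer of the two.

Now the geometry of the saddle point. The calculation gives 1.30 Å for C1-H2 and 1.39 Å for C2-H2 at the transition state. The guess that C1-H2 would still be the longer of the two does not hold. For reference, the calculation puts C2-H2 at 1.12 Å at the reactant end of the path and C1-H2 at 1.10 Å at the product end of the path. The saddle point has a single imaginary frequency of 1229i cm-1.

How far have the two bonds changed? A word on the measures: the bond orders are of Wiberg's kind, in the IAO basis and the charges are IAO charges, at B3LYP-D3(BJ)/def2-SVP. The calculation finds C1-H2 with a bond order of 0.49 at the transition state and C2-H2 with a bond order of 0.40. In terms of progress, the two forming and breaking bonds have made 54% of their change in bond order on average. As for the sequence, at the transition state, C2-H2 and C1-H2 are about equally far along.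

Now the energies, and a convention for them: unless something else is named, an energy here is an electronic energy at ωB97M-V/def2-TZVP on geometries from B3LYP-D3(BJ)/def2-SVP in the gas phase, and a barrier is counted from the minimum at the reactant end of the path. The calculation gives a 24.4 kcal/mol barrier in electronic energy above the minimum at the reactant end of the path at ωB97M-V/def2-TZVP//B3LYP-D3(BJ)/def2-SVP in the gas phase. For the whole step it gives a reaction energy of -31.5 kcal/mol in electronic energy between the minima at the two ends of the path at ωB97M-V/def2-TZVP//B3LYP-D3(BJ)/def2-SVP in the gas phase.

What became of each guess? On the height of the climb, the blind forecast of 32.0 kcal/mol for the barrier in electronic energy above the minimum at the reactant end of the path at ωB97M-V/def2-TZVP//B3LYP-D3(BJ)/def2-SVP in the gas phase came out 7.6 kcal/mol too high. On the place of the saddle point along the path, the blind forecast that the transition state would be early does not hold: this is a central transition state. On the bond that forms, the blind forecast of 1.45 Å for C1-H2 at the transition state came out 0.15 Å too long, which counts as a hit. On the bond that breaks, the forecast of 1.30 Å for C2-H2 came out 0.09 Å too short, which counts as a hit.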